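`C[C:9](C)=[O+:2][O-:6].CC(C)[OH:5]>>CC(C)[O:5][C:9](C)(C)[O:2][OH:6]`

`C[C:9](C)=[O+:2][O-:6].[OH2:5]>>C[C:9](C)([O:2][OH:6])[OH:5]`

The pair shown is made of two reactions of a single class: from left to right as drawn, an addition of the O-H bond of a single water or alcohol molecule across a carbonyl oxide, computed in the gas phase each time.

One group differs: the substituent on O5 is isopropyl in the isopropyl member and hydrogen in the hydrogen member. On the left-hand side of each reaction stand two molecules: the carbonyl oxide, with C9 double-bonded to O2, a formal positive charge on O2 and a formal negative charge on O6, and the partner carrying O5-H5, an alcohol in the isopropyl member and water in the hydrogen member. On the right-hand side stands one uncharged molecule. It has two bonds that the left-hand side lacks, C9-O5 and O6-H5. The O5-H5 bond is gone, and C9-O2 drops to a single bond. The changed group sits directly on O5, an atom whose bonds change: on the left it shares O5 with H5, on the right with C9.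

Which member has the lower, that is the more negative, reaction energy is said only for differences above 1.0 kcal/mol; the four numbers rest on the structures optimised at B3LYP-D3(BJ)/def2-SVP, on which the harmonic frequencies are computed at the same level; the level B3LYP-D3(BJ)/def2-SVP and the gas phase are common to the four reaction energies; one definition serves both members: right-hand side less left-hand side, taken between the separate, relaxed molecules of the two sides; each free energy is that of ideal gases at 1 atm and 298.15 K; where two molecules become one, the free motion of two is traded for vibration in one, and the entropy so lost puts the reaction energy in free energy above the electronic one.

The isopropyl member has a reaction energy of -42.3 kcal/mol in electronic energy, the hydrogen member one of -44.1 kcal/mol; the difference comes to 1.8 kcal/mol, and the lower value belongs to the hydrogen member.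

For the reaction energy in free energy the calculation returns -26.7 kcal/mol for the isopropyl member and -29.1 kcal/mol for the hydrogen member; the two differ by 2.4 kcal/mol, with the hydrogen member the lower.

Run the hydrogen member's reaction forwards and the isopropyl member's backwards, on paper: the energy of that exchange is the hydrogen member's reaction energy less the isopropyl member's.

The step from electronic energy to free energy changes the reaction energy of the isopropyl member by +15.6 kcal/mol and that of the hydrogen member by +15.0 kcal/mol: the difference goes from -1.8 kcal/mol to -2.4 kcal/mol, a change of 0.6 kcal/mol.

From 95 reactions of this class 132 pairs were formed and counted: the median shift of a reaction energy is 15.4 kcal/mol in size, the median change of a difference 0.7 kcal/mol; eight in ten differences change by 1.6 kcal/mol or less; for the 87 pairs that can be ranked in electronic energy, the ranking in free energy is the same in 79, reversed in 1 and too close to call in 7; this pair is part of that count.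

On a further pair from this class, the difference in electronic energy is kept as the estimate in free energy, with 1.6 kcal/mol either way covering eight cases out of ten; of the 87 ranked pairs the ranking survives in 79; single reaction energies are shifted at least twice as much, 15.4 kcal/mol against 0.7 kcal/mol in the median; the accuracy of the harmonic treatment is not what these counts test.

The rule, applied to this pair, misses by 0.6 kcal/mol, within the 1.6 kcal/mol allowed; and the hydrogen member keeps the lower reaction energy from electronic energy to free energy.

How often such an estimate holds was counted on some computed cases of the class; for further cases it may hold less often.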